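`N#Cc1ccc(-c2ccc(-[c:2]3[n:6][s:1][c:9](=O)[o:5]3)o2)cc1`

The question: what barrier does the step below have at each of six levels of theory, and how far does the number differ from level to level?

The reactant holds a five-membered ring of C2, N6, S1, C9 and O5. C2 carries a furan ring, and the other carbon next to the furan oxygen bears a benzene ring with a cyano group in the para position. C9 carries a carbonyl oxygen and stands between S1 and O5, O5 links C9 to C2, and N6 links C2 to S1. The step as drawn is `N#Cc1ccc(-c2ccc(-[c:2]3[n:6][s:1][c:9](=O)[o:5]3)o2)cc1>>N#Cc1ccc(-c2ccc([C:2]#[N+:6][S-:1])o2)cc1.O=[C:9]=[O:5]`. The step drawn here, read from left to right, is a loss of carbon dioxide from a 1,3,4-oxathiazol-2-one to a nitrile sulfide.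

Reading the two sides against each other, two ring bonds break, C2-O5 and S1-C9. C9 and O5 leave with the carbonyl oxygen as carbon dioxide, in which C9-O5 is drawn as a double bond. The furan ring stays on C2, and in the other product C2-N6 is drawn as a triple bond, with a formal positive charge on N6 and a formal negative charge on S1. The cyano group, the benzene ring and the furan ring are drawn alike on both sides.

The saddle point and the minima on both sides were optimised at B3LYP-D3(BJ)/def2-SVP, and each further level is a single point on those geometries. What does each further level do to the barrier of this saddle point? How high does the barrier then stand at each one?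

As a convention, what follows is electronic energy at B3LYP-D3(BJ)/def2-SVP in the gas phase wherever nothing else is named, with each barrier counted from the reactant at its lowest located minimum. Begin with the level that differs from the geometry's own in its basis set alone: set against B3LYP-D3(BJ)/def2-SVP, B3LYP-D3(BJ)/def2-TZVP//B3LYP-D3(BJ)/def2-SVP moves the barrier, counted from the reactant at its lowest located minimum, by 0.1 kcal/mol, which counts as about the same, both in electronic energy in the gas phase. With a new functional and a new basis set, set against B3LYP-D3(BJ)/def2-SVP, M06-2X/6-311+G(d,p)//B3LYP-D3(BJ)/def2-SVP raises the barrier, counted from the reactant at its lowest located minimum, by 5.0 kcal/mol, both in electronic energy in the gas phase. Keeping that functional and taking another basis set, set against B3LYP-D3(BJ)/def2-SVP, M06-2X/6-31G(d)//B3LYP-D3(BJ)/def2-SVP raises the barrier, counted from the reactant at its lowest located minimum, by 8.1 kcal/mol, both in electronic energy in the gas phase. Two levels remain, each with a functional of its own. For the one, set against B3LYP-D3(BJ)/def2-SVP, ωB97M-V/def2-TZVP//B3LYP-D3(BJ)/def2-SVP raises the barrier, counted from the reactant at its lowest located minimum, by 8.6 kcal/mol, both in electronic energy in the gas phase. For the other, set against B3LYP-D3(BJ)/def2-SVP, ωB97X-D/6-311+G(d,p)//B3LYP-D3(BJ)/def2-SVP raises the barrier, counted from the reactant at its lowest located minimum, by 5.1 kcal/mol, both in electronic energy in the gas phase.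

Now the barriers themselves, in the same order: with the saddle point and the minima on both sides kept as optimised at B3LYP-D3(BJ)/def2-SVP, the barrier in electronic energy above the reactant at its lowest located minimum in the gas phase comes to 35.6 kcal/mol at B3LYP-D3(BJ)/def2-SVP, 35.5 kcal/mol at B3LYP-D3(BJ)/def2-TZVP, 40.6 kcal/mol at M06-2X/6-311+G(d,p), 43.7 kcal/mol at M06-2X/6-31G(d), 44.2 kcal/mol at ωB97M-V/def2-TZVP and 40.7 kcal/mol at ωB97X-D/6-311+G(d,p).

What separates the two sides of the step at these levels? The starting value is a reaction energy in electronic energy between the separate, relaxed molecules of the two sides at B3LYP-D3(BJ)/def2-SVP in the gas phase that comes to 13.3 kcal/mol. Beside it stands a reaction energy in electronic energy between the separate, relaxed molecules of the two sides at B3LYP-D3(BJ)/def2-TZVP//B3LYP-D3(BJ)/def2-SVP in the gas phase that comes to 11.1 kcal/mol. The next pair of levels gives a reaction energy in electronic energy between the separate, relaxed molecules of the two sides at M06-2X/6-311+G(d,p)//B3LYP-D3(BJ)/def2-SVP in the gas phase that comes to 15.7 kcal/mol and a reaction energy in electronic energy between the separate, relaxed molecules of the two sides at M06-2X/6-31G(d)//B3LYP-D3(BJ)/def2-SVP in the gas phase that comes to 19.9 kcal/mol. The remaining two give a reaction energy in electronic energy between the separate, relaxed molecules of the two sides at ωB97M-V/def2-TZVP//B3LYP-D3(BJ)/def2-SVP in the gas phase that comes to 22.3 kcal/mol and a reaction energy in electronic energy between the separate, relaxed molecules of the two sides at ωB97X-D/6-311+G(d,p)//B3LYP-D3(BJ)/def2-SVP in the gas phase that comes to 14.8 kcal/mol.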